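Picture yourself in the forecaster's seat. What is on the desk? Two drawn molecules, `O=[CH:8]O` and `C[N:7]([CH3:4])O`, the products `[CH4:4]` and `C[N:7](O)[C:8](=O)O`, and the list of bonds that change. What is missing? Every computed number: no geometry, no energy, no bond order. For names, partner A is `O=[CH:8]O`, which bears H8 and C8, and partner B is `C[N:7]([CH3:4])O`, which bears C4 and N7. Read the drawing with me. C8-H8 breaks and C4-N7 breaks. C4-H8 forms and N7-C8 forms. The four reacting atoms H8, C4, N7 and C8 have to meet in one ring of four atoms.

How did the reasoning go from there? The forecaster pictured a four-centre exchange between two closed-shell molecules. It reasoned that no charges would separate cleanly and that no lone pair could open an easier way round the small ring. The forecaster thought that the hydrogen would have to bridge two carbons at once. It reasoned that a saturated methyl carbon should be a poor place to receive that hydrogen while its bond to nitrogen stretches. The substituents on nitrogen were thought to assist the approach of the carboxyl carbon, but the forecaster judged that the hydrogen transfer would get no comparable assistance. From all this a very high barrier was expected. The forecaster reasoned that the bonds made should outweigh the bonds given up, so it expected a step somewhat favourable in energy. The forecaster concluded that the saddle point should therefore lie near the middle of the path. It also guessed a length for each of the two forming bonds at that point.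

Now you may open the calculation, geometry to begin with. You start with the hydrogen and its new carbon, and the optimised saddle point has a C4-H8 distance of 1.63 Å at the transition state. The forecast of 1.45 Å for C4-H8 came out 0.18 Å too short. What about nitrogen and the carboxyl carbon? The same structure shows an N7-C8 distance of 1.60 Å. For this second contact, the forecast of 1.95 Å for N7-C8 came out 0.35 Å too long. The two breaking bonds complete the ring with a C8-H8 distance of 1.23 Å and a C4-N7 distance of 2.27 Å. Which atoms move as the system crosses the top? The structure has a single imaginary frequency of 1008i cm-1. Within that mode, C4-H8 makes up 70% of the stretching of the four forming and breaking bonds in the imaginary mode, and C8-H8 makes up 29% of the stretching of the four forming and breaking bonds in the imaginary mode.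

How high does all this sit? You need a convention before any energy: energies are given in electronic energy at ωB97M-V/def2-TZVP//B3LYP-D3(BJ)/def2-SVP in the gas phase, unless something else is named, and a barrier is counted from the separated molecules. A split of the cost between the two molecules comes next: the electronic distortion energy of partner B at B3LYP-D3(BJ)/def2-SVP in the gas phase, 87.5 kcal/mol, is larger than that of partner A, 26.6 kcal/mol. Against that stands an electronic interaction energy of -33.5 kcal/mol between the two distorted partners at the transition state at B3LYP-D3(BJ)/def2-SVP in the gas phase. The climb itself comes out as a 90.7 kcal/mol barrier in electronic energy above the separated molecules at ωB97M-V/def2-TZVP//B3LYP-D3(BJ)/def2-SVP in the gas phase. The blind forecast of 62.0 kcal/mol for the barrier in electronic energy above the separated molecules at ωB97M-V/def2-TZVP//B3LYP-D3(BJ)/def2-SVP in the gas phase came out 28.7 kcal/mol too low.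

One question is left: where on the path does the saddle point lie? You answer it with bond orders, and the bond orders are of Wiberg's kind, in the IAO basis, at B3LYP-D3(BJ)/def2-SVP. Take the bonds one at a time. For the heavy-atom pair, N7-C8 stands at 62% of its change in bond order at the transition state, and C4-N7 stands at 62% of its change in bond order. For the two bonds to hydrogen, C4-H8 stands at 28% of its change in bond order, and C8-H8 stands at 32% of its change in bond order. Across the ring, on average the four forming and breaking bonds stand at 46% of their change in bond order. As to the position, the blind forecast that the transition state would be central holds: the saddle point is central.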